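Look with me at the reactant, `CO/[CH:9]=[CH:8]/[O:4][CH2:2][C:6]#[CH:5]`, and begin at C9. It carries the methoxy group and one hydrogen, and it is doubly bonded to C8. C8 carries one hydrogen and the oxygen O4. O4 is bonded in turn to the methylene carbon C2, and C2 is joined to C6. C6 is triply bonded to C5, and C5 carries the terminal hydrogen. So you have a vinyl ether at one end of the chain and an alkyne at the other.

Now look at the product, `CO[C@H:9]([CH:5]=[C:6]=[CH2:2])[CH:8]=[O:4]`. What has become of the skeleton? C9 keeps its methoxy group, and it is now bonded to C5. C8 is an aldehyde carbon, with O4 as its carbonyl oxygen. C5, C6 and C2 make up an allene, and C2 is its methylene end.

Which bonds have to change? Compare the two drawings and you can read them off. One bond forms, C9-C5, and one breaks, O4-C2. C8-O4 rises to a double bond, and C2-C6 rises to a double bond. C9-C8 drops to a single bond, and C6-C5 goes from a triple bond to a double bond. Now count the atoms in the chain: C9, C8, O4, C2, C6, C5. The reacting atoms form a ring of six atoms at the transition state.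

That leaves three open questions for you. Where on the path does the transition state lie? How high is the barrier? And do the bonds change together or one after the other?

We need two conventions for the numbers. The level is B3LYP-D3(BJ)/def2-SVP in the gas phase and the energies are given in electronic energy, unless something else is named; a barrier is counted from the minimum at the reactant end of the path. Bond orders are Wiberg bond orders in the IAO basis.

Now go along the path from the reactant end, and watch two bonds: the new one between C9 and C5 and the old one between O4 and C2. At 24% of the stretch of the path in which the bonds change the electronic energy at B3LYP-D3(BJ)/def2-SVP in the gas phase is 20.8 kcal/mol above the minimum at the reactant end of the path, with C9-C5 at 2.40 Å (bond order 0.15), O4-C2 at 1.69 Å (0.69).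

Next, look for the top of the path. Where is it? The transition state comes at 38% of the stretch of the path in which the bonds change, and judged by how far the bond changes have come, the transition state is early.

How high is that top? The calculation finds a barrier in electronic energy above the minimum at the reactant end of the path at B3LYP-D3(BJ)/def2-SVP in the gas phase that comes to 23.7 kcal/mol. Right beside it stands a barrier in electronic energy above the minimum at the reactant end of the path at ωB97M-V/def2-TZVP//B3LYP-D3(BJ)/def2-SVP in the gas phase that comes to 29.5 kcal/mol.

Now to the last question. Which of our two bonds has moved further at the top? At the transition state, O4-C2 is further along than C9-C5. And where does each one pass the middle of its change? O4-C2 reaches half of its change at 37% of the stretch of the path in which the bonds change, and C9-C5 reaches half of its change at 55% of that stretch. Does the path divide into separate stages? Along the path the bonds change in one stage.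

Go on now to the product end, and look at the same two pairs of atoms once more. At 99% of the stretch of the path in which the bonds change the electronic energy at B3LYP-D3(BJ)/def2-SVP in the gas phase is 6.0 kcal/mol below the minimum at the reactant end of the path, with C9-C5 at 1.59 Å (bond order 0.90), O4-C2 at 2.51 Å (0.02).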